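Bonds to track in `O=c1c2c3c(C(C(=C)n3c3ccc4c(ccc(Br)c4)c13)(C)C)c([c:4]c2OC[CH:2]=[CH2:5])OC(C#C)(C)C>>CC(C)(Oc1[c:4]2c(OC[CH:2][CH2:5]2)c2c(c3c4ccc(Br)cc4ccc3n3C(=C)C(C)(C)c1c32)=O)C#C`: C4-C5 forms and no bond breaks. C2-C5 becomes a single bond. What happens here is an attack of an aryl radical on an allyl group that makes a six-membered ring.

Now the surroundings, read off the drawing. In the reactant, C4 is the ring carbon carrying the radical. One ring neighbour of C4 bears the allyl oxygen. The other bears a second ether oxygen, which holds a carbon with two methyl groups and the alkyne. From the allyl oxygen, a methylene links to C2, and C5 is the terminal methylene of the double bond. The new bond therefore goes to the terminal alkene carbon, and the product has its unpaired electron drawn on C2. C2 stays bonded to the methylene next to oxygen. The bromine, the ring carbonyl and the alkyne are bonded to none of the reacting atoms, and all three appear unchanged in the product.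

Open questions for later me: how far apart are C4 and C5 at the transition state, and how long is C2-C5 there? The reactant has C2-C5 at 1.32 Å at the reactant end of the path. The saddle point shows C4-C5 at 2.27 Å at the saddle point, with C2-C5 of length 1.35 Å at the saddle point. In the product I have C4-C5 at 1.51 Å at the end of the path, alongside C2-C5 measuring 1.49 Å in the path's last minimum.

How high is the climb, and where does the step finish? Now the energies: counting starts at the reactant-side minimum, with gas-phase electronic energy. A neural network potential named OrbMol v2 provided the structures and energies. The computation yields an 8.2 kcal/mol barrier for this step. The step comes out with a reaction energy of -31.2 kcal/mol, from the first minimum to the last. The path started from a single starting conformer. The potential stands in for ωB97M-V in def2-TZVPD.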